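Problem. Take `[H]/[N:2]=[CH:6]/C.C[CH2:3][C:5](C)(O)[NH2:7]>>[H]/[N:7]=[C:5](\C)O.C[CH:6]([NH2:2])[CH2:3]C`. How high is the barrier, and which of the two forming bonds, C6-C3 or N2-H7, is further along at the transition state? Give the answer in the following convention. The saddle point and the energies are the RGD1 data set's: electronic energies at B3LYP-D3/TZVP in the gas phase, each side as the set optimised it, each molecule on its own. The set assigned the saddle point to this reaction with a trained classifier and reports no path followed from it at a DFT level. Bond orders (Wiberg, IAO basis) and IAO charges are ours, at B3LYP-D3(BJ)/def2-SVP on the set's geometries.

Solution. I read the structures before anything else. One reactant is the imine `[H]/[N:2]=[CH:6]/C`, with N2 double-bonded to C6. The other is `C[CH2:3][C:5](C)(O)[NH2:7]`, where C5 carries a methyl group, a hydroxyl group, the amino nitrogen N7 and the ethyl carbon C3. In the products, C3 sits on C6 and the former H7 sits on N2, giving `C[CH:6]([NH2:2])[CH2:3]C`. The other product is `[H]/[N:7]=[C:5](\C)O`.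

Bond bookkeeping, then. C6-C3 forms and N2-H7 forms. C3-C5 breaks and H7-N7 breaks. C5-N7 rises to a double bond, and C6-N2 drops to a single bond. Going round the reacting atoms C6, C3, C5, N7, H7, N2 closes a loop, so the transition state is a ring of six atoms.

What do the four distances in that ring look like? The optimised saddle point has 2.37 Å for C6-C3 and 1.47 Å for N2-H7 and 2.57 Å for C3-C5 and 1.13 Å for H7-N7 at the transition state.

How far has each forming bond come? In terms of bond order, C6-C3 has made 36% of its change in bond order, and N2-H7 has made 31% of its change in bond order. The verdict on the pair: C6-C3 and N2-H7 are about equally far along at the transition state.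

What about the breaking bonds? Here C3-C5 has made 71% of its change in bond order at the transition state, and H7-N7 has made 34% of its change in bond order. Between the carbon-carbon bonds, at the transition state, C6-C3 is less advanced than C3-C5.

Where does the saddle point sit overall? By the computed shares, on average the four forming and breaking bonds stand at 43% of their change in bond order at the transition state, and the transition state is central.

How high is the climb? The calculation gives a barrier of 66.4 kcal/mol above the separate reactants. For the balance between the two sides it finds a -10.3 kcal/mol reaction energy. The back reaction has a reverse barrier above the separate products that comes to 76.7 kcal/mol.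

The answer: a barrier of 66.4 kcal/mol above the separate reactants at B3LYP-D3/TZVP; C6-C3 and N2-H7 equally far along at the transition state.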